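The question is how high the barrier of the step `Cl[C:2]([C@H:8](c1ccccc1)[CH2:6][CH:3]=[CH2:5])=[CH2:7]>>Cl/[C:2](=[CH:8]\c1ccccc1)[CH2:7][CH2:5][CH:3]=[CH2:6]` lies, how long C5-C7 and C6-C8 are at the transition state, and where that transition state stands along the path.

The forecaster reasoned that the phenyl group on C8 would be the substituent that mattered. The drawn structures give the setting for that thought. In the reactant, C8 carries the phenyl group and a hydrogen and is bonded to C2 and C6. C2 carries the chlorine and is doubly bonded to C7. C6 is bonded to C3, and C3 is doubly bonded to C5. Reading across the arrow, C5-C7 forms and C6-C8 breaks, C3-C6 and C8-C2 each rise to a double bond, and C5-C3 and C2-C7 each drop to a single bond. The phenyl group stays on C8 and the chlorine stays on C2. As drawn, from left to right, this step is a Cope rearrangement. The path in question runs through a boat: at the saddle point, the six atoms of the ring in which the bonds form and break lie roughly as in the boat form of cyclohexane, not as in its chair form.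

The forecaster pictured the transition state as two allyl-like halves with partial radical or delocalized character. It reasoned that a phenyl group at a terminus of the breaking bond would stabilize that character. This stabilization should bring the barrier below that of the unsubstituted diene. The forecaster judged the chlorine on C2 to be roughly neutral or slightly stabilizing. The expected barrier would then be that of the parent boat minus an allowance for the phenyl group. The phenyl group should also encourage a more dissociative geometry. Both the breaking bond and the forming bond would be somewhat long in that geometry. The forecaster expected C6-C8 to be stretched a little more than C5-C7 on account of the phenyl group at C8. Overall it expected a central transition state.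

Now the energies. The level is B3LYP-D3(BJ)/def2-SVP in the gas phase, the energies are given in electronic energy and a barrier is counted from the minimum at the reactant end of the path, unless something else is named. Across the step the calculation has a -3.4 kcal/mol reaction energy between the minima at the two ends of the path, in electronic energy at B3LYP-D3(BJ)/def2-SVP in the gas phase. The climb to the saddle point comes out as a 35.2 kcal/mol barrier above the minimum at the reactant end of the path, in electronic energy at B3LYP-D3(BJ)/def2-SVP in the gas phase. The blind forecast of 36.0 kcal/mol for the barrier in electronic energy above the minimum at the reactant end of the path at B3LYP-D3(BJ)/def2-SVP in the gas phase lies 0.8 kcal/mol over the calculated value and counts as a hit.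

The saddle point itself has a single imaginary frequency of 471i cm-1. Of the stretching of the two forming and breaking bonds in the imaginary mode, C5-C7 makes up 54%. Next come the two bonds in the question. The product holds a C5-C7 distance of 1.55 Å at the product end of the path, and the optimised structure of the saddle point has a C5-C7 distance of 2.26 Å at the transition state. The forecast of 2.15 Å for C5-C7 is 0.11 Å shorter than the calculated value and counts as a hit. The breaking bond starts from a C6-C8 distance of 1.55 Å at the reactant end of the path, and the saddle point has a C6-C8 distance of 2.19 Å at the transition state. The forecast of 2.25 Å for C6-C8 is 0.06 Å longer than the calculated value and counts as a hit. C6-C8 at the transition state, 2.19 Å, is shorter than C5-C7, 2.26 Å. The forecaster's guess that C6-C8 would be stretched a little more than C5-C7 therefore does not hold.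

How far have the bonds of the ring come? The bond orders are of Wiberg's kind, in the IAO basis and the charges are IAO charges. The two sigma bonds in play stand at a C5-C7 bond order of 0.36 at the transition state and a C6-C8 bond order of 0.41. In the positions of the new double bonds the computed structure has a C3-C6 bond order of 1.45 and a C8-C2 bond order of 1.36. In the positions of the old double bonds it has a C5-C3 bond order of 1.50 and a C2-C7 bond order of 1.49.

The charges on the ends of the two sigma bonds can be read pair by pair. At the reactant end the calculation places a charge of -0.10 e on C8 at the reactant end of the path, and the transition state carries a charge of -0.13 e on C8 at the transition state. The neighbour across the breaking bond has a charge of -0.24 e on C6 at the reactant end of the path, and the transition state carries a charge of -0.26 e on C6 at the transition state. One end of the forming bond has a charge of -0.30 e on C5 at the reactant end of the path, and the transition state carries a charge of -0.26 e on C5 at the transition state. The other end has a charge of -0.31 e on C7 at the reactant end of the path, and the transition state carries a charge of -0.28 e on C7 at the transition state.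

Progress along the path comes next. C5-C7 has made 37% of its change in bond order, and C6-C8 has made 58% of its change in bond order. The two forming and breaking bonds have made 48% of their change in bond order on average. Along the path the bonds change in one stage. The blind forecast that the transition state would be central holds: the saddle point is central. With the geometries unchanged, a better level, ωB97M-V/def2-TZVP, gives this step a barrier of 43.4 kcal/mol.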